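Which bond moves first when these two molecules meet? The reaction as drawn is `c1n[c:6](C2CC2)[n:4][n:9][cH:3]1.CC(C)(Br)[C:2]#[CH:1]>>CC(C)(Br)[c:2]1[c:6](C2CC2)nc[cH:3][cH:1]1.[N:4]#[N:9]`. Here, partner A is `[cH:3]1cn[c:6](C2CC2)[n:4][n:9]1`, which bears C3, N4, C6 and N9, and partner B is `[CH:1]#[C:2]C(C)(C)Br`, which bears C1 and C2. As drawn, from left to right, this step is a Diels-Alder reaction of a triazine or pyridazine with an alkyne in which dinitrogen leaves in the same kinetic step. From the saddle point the path followed at this level leads down to the aromatic ring and dinitrogen and passes the bicyclic adduct's geometry without stopping at a minimum.

I start with the structures. Partner A is a six-membered ring with three nitrogen atoms. N9 and N4 are neighbours. C3 sits next to N9 and carries a hydrogen. C6 sits next to N4 and carries the cyclopropyl group. Partner B ends in a triple bond. C1 is its terminal carbon and carries a hydrogen. C2 carries a carbon with two methyl groups and a bromine. The drawing pairs C1 with C3 and C2 with C6. Two bonds must form: C3-C1 and C6-C2. Two must break: C3-N9 and N4-C6. N9 and N4 leave as dinitrogen. Do all four bonds keep pace? Does the side with the cyclopropyl group match the side with the two hydrogens?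

I go to the saddle point. How long are the four bonds there? The optimised structure has C3-C1 at 1.94 Å and C6-C2 at 2.63 Å and C3-N9 at 1.39 Å and N4-C6 at 1.38 Å at the transition state. For the two breaking bonds, compare a C3-N9 distance of 1.33 Å at the reactant end of the path and an N4-C6 distance of 1.34 Å.

Now I need a measure of progress. Charges are IAO charges and bond orders are Wiberg bond orders in the IAO basis, at B3LYP-D3(BJ)/def2-SVP. I take the forming pair. The bond order of C3-C1 at the transition state, 0.47, is larger than that of C6-C2, 0.21. How far has each come? C3-C1 has covered 33% of the way to its product bond order at the transition state, and C6-C2 has covered 15% of the way to its product bond order. Then the breaking pair: C3-N9 has covered 19% of the way to its product bond order, and N4-C6 has covered 11% of the way to its product bond order. Where does the saddle point lie between the two ends? On average the four forming and breaking bonds stand at 20% of their change in bond order, and this is an early transition state.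

Now the sequence. Along the path C6-C2 lags behind C3-C1. Along the path C6-C2 changes before C3-N9. Along the path C3-N9 and N4-C6 change together. What shape does that give the path? The path runs in two stages through a single transition state, with no minimum between them.

Which partner gives electrons? The saddle point carries a net charge of -0.01 e on partner A at the transition state and a net charge of 0.01 e on partner B at the transition state. And the frontier orbitals? The gap from the HOMO of partner A to the LUMO of partner B at B3LYP-D3(BJ)/def2-SVP, 5.4 eV, and the gap from the HOMO of partner B to the LUMO of partner A at B3LYP-D3(BJ)/def2-SVP, 5.2 eV, are about the same.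

How high is the climb? Unless the sentence names something else, read every energy as enthalpy at ωB97X-D/def2-TZVP on geometries from B3LYP-D3(BJ)/def2-SVP in the gas phase and every barrier as measured from the complex of the two partners. The calculation gives a barrier of 35.1 kcal/mol at ωB97X-D/def2-TZVP//B3LYP-D3(BJ)/def2-SVP in the gas phase, in enthalpy, above the complex of the two partners. What does bending each partner cost? The electronic distortion energy of partner A at B3LYP-D3(BJ)/def2-SVP in the gas phase, 19.7 kcal/mol, is larger than that of partner B, 17.4 kcal/mol. Between the bent partners I find an electronic interaction energy of -13.9 kcal/mol between the two distorted partners at the transition state at B3LYP-D3(BJ)/def2-SVP in the gas phase.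

Where does the step end? Its balance is a -86.9 kcal/mol reaction energy at ωB97X-D/def2-TZVP//B3LYP-D3(BJ)/def2-SVP in the gas phase, in enthalpy, between the minima at the two ends of the path.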